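Start at the reactant end of the path, before any bond has started to change: two separate molecules, a nitrone and a terminal alkyne, with the whole change written out atom by atom as `C=CC[N+:5](=[CH2:6])[O-:7].COC[C:2]#[CH:4]>>C=CC[N:5]1[CH2:6][CH:4]=[C:2](COC)[O:7]1`. The step drawn here, read from left to right, is a 1,3-dipolar cycloaddition of a nitrone to an alkyne.

Take the nitrone. Its reacting unit is three atoms in a row: C6, N5 and O7. C6 is a bare methylene end, carrying two hydrogens and no other group, and it is double-bonded to N5. N5 carries the formal plus charge and an allyl group, joined through that group's methylene carbon. O7 carries the formal minus charge and is bonded to N5 alone.

Now the alkyne. Its reacting unit is the triple bond C4-C2. C4 is the terminal carbon and carries one hydrogen. C2 carries a methoxymethyl group, so the ether oxygen of that group is one carbon away from C2.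

The two ends of the alkyne differ, and the drawing pairs them off in one particular way. C6 bonds to C4, the end with the hydrogen: C6-C4 forms. O7 bonds to C2, the end with the methoxymethyl group: O7-C2 forms. Those are the two new bonds of the step. C6-N5 drops to a single bond. C4-C2, a triple bond in the alkyne, stands as a double bond in the product.

The product carries no formal charges, and N5, C6, C4, C2 and O7 are closed into one ring. N5 keeps the allyl group, whose double bond is drawn just as in the reactant. C2 keeps the methoxymethyl group and now holds O7 as well. C4 keeps its hydrogen, and C6 keeps its two hydrogens.

Between the two ends of the path lies one saddle point, where the reacting atoms form a ring of five atoms. How far have C6-C4 and O7-C2 come at that point, and where does this step stand among its like?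

At B3LYP-D3(BJ)/def2-SVP in the gas phase: electronic energies, counted from the complex of the two partners; a bond's progress is the share made of its change in Wiberg bond order between the path's two ends. 12.2 kcal/mol is the barrier, -46.4 kcal/mol the reaction energy. The saddle point has C6-C4 at 2.15 Å (bond order 0.36) and O7-C2 at 2.18 Å (bond order 0.27). There the two forming bonds have come 30% of their way on the mean; in its class, 223 steps computed alike, the median is 31% and eight of ten lie between 28% and 33%: this step lies inside that span. Up to a reaction energy of -43.3 kcal/mol, their median, these steps make up the more downhill half, with saddle points at a median of 29%; the other half at 32%: in this class the bonds have come less far at the saddle points of the more downhill steps; this step is of the more downhill half. The 87 classes computed alike, cut in three by their median reaction energies: in the most downhill third (-107.9 kcal/mol to -31.5 kcal/mol) the classes' saddle points lie at a median of 27%, in the middle third at 39%, in the third at the uphill end (-9.5 kcal/mol to +39.7 kcal/mol) at 51%; this step's class, at -43.3 kcal/mol, is of the first third; for related steps textbooks know this direction, the more downhill the earlier the saddle point, as the Hammond postulate. On a next step of this step's class allow for 3 points to either side of the class's median: eight of ten or more of its steps lie within that; less far the more downhill that next step is.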